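`[H]/N=[CH:1]\[NH:7][C:8](O)=[O:5]`

Student: If a paper quotes a barrier for this rearrangement, how far does the number depend on the level it was obtained at?

Tutor: Let us begin with the bonds. C1-O5 forms and N7-C1 breaks, and these are the only two connections that are made or lost. Here is the whole step with its labels: `[H]/N=[CH:1]\[NH:7][C:8](O)=[O:5]>>[H]/N=[CH:1]\[O:5]/[C:8](O)=[N:7]/[H]`. In the reactant `[H]/N=[CH:1]\[NH:7][C:8](=[O:5])O` the carbon C1 hangs on the nitrogen N7, and N7 in turn is bonded to C8, which carries the oxygen O5 as a double bond. In the product `[H]/N=[CH:1]\[O:5]/[C:8](O)=[N:7]/[H]` the carbon C1 hangs on O5. As drawn, C8-O5 drops to a single bond and N7-C8 rises to a double bond. So the group around C1 moves from the nitrogen to the oxygen across C8, while N7 keeps its hydrogen.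

What does that mean for the saddle point? The reacting atoms C1, O5, C8 and N7 form a ring of four atoms there.

The saddle point and the minima on both sides of it were optimised at B3LYP-D3(BJ)/def2-SVP; the other levels are single points on those same geometries. Now your question splits into two. How high is the climb at each level? And what is the energy balance between the two ends of the path?

Before any energy, one convention: what follows is electronic energy at B3LYP-D3(BJ)/def2-SVP in the gas phase wherever nothing else is named, with each barrier counted from the minimum at the reactant end of the path.

For the barriers, the barrier in electronic energy above the minimum at the reactant end of the path in the gas phase, always with the saddle point and the minima on both sides as optimised at B3LYP-D3(BJ)/def2-SVP, comes to 59.0 kcal/mol at B3LYP-D3(BJ)/def2-SVP, 58.8 kcal/mol at B3LYP/def2-SVP and 58.7 kcal/mol at M06-2X/def2-TZVP.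

The balance between the two ends comes next, in the same order of levels. The geometry's own level yields a reaction energy of 26.5 kcal/mol in electronic energy between the minima at the two ends of the path at B3LYP-D3(BJ)/def2-SVP in the gas phase. The second level returns a reaction energy of 25.9 kcal/mol in electronic energy between the minima at the two ends of the path at B3LYP/def2-SVP//B3LYP-D3(BJ)/def2-SVP in the gas phase. From the third comes a reaction energy of 22.9 kcal/mol in electronic energy between the minima at the two ends of the path at M06-2X/def2-TZVP//B3LYP-D3(BJ)/def2-SVP in the gas phase.

Now back to the barrier and what you asked, the shifts. Taking the second level, set against B3LYP-D3(BJ)/def2-SVP, B3LYP/def2-SVP//B3LYP-D3(BJ)/def2-SVP moves the barrier, counted from the minimum at the reactant end of the path, by 0.2 kcal/mol, which counts as about the same, both in electronic energy in the gas phase. For the third level, set against B3LYP-D3(BJ)/def2-SVP, M06-2X/def2-TZVP//B3LYP-D3(BJ)/def2-SVP moves the barrier, counted from the minimum at the reactant end of the path, by 0.3 kcal/mol, which counts as about the same, both in electronic energy in the gas phase.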